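Student: If you saw only the two structures, how high a barrier and what kind of transition state would you name for this shift, and how does that compare with the calculation?

Let me begin with the structures and with the forecaster's first thought on seeing them. The reactant is `C[N:7](C)[C@H:3](N)[CH2:9][O:4]N` and the product is `C[N:7](C)[CH2:9][C@H:3](N)[O:4]N`. The forecaster pictured two substituents trading places across two neighbouring saturated carbons. The dimethylamino nitrogen N7 leaves C3 and ends on C9, while the aminooxy oxygen O4 leaves C9 and ends on C3. Read off the drawings, C9-N7 forms and C3-O4 forms, while C9-O4 breaks and C3-N7 breaks. The rest of the skeleton stays as drawn. The four reacting atoms close a ring of four atoms at the transition state.

From there the forecaster reasoned toward the barrier. It reasoned that each migrating atom would have to keep partial bonds to both carbons at once. It thought that this bridging should be demanding. The forecaster argued that the lone pairs of nitrogen and oxygen could support such bridging, and that the neighbouring amino groups could ease positive charge building on the carbons. It expected no driving force to speak of, so the climb was expected to stay above that of an ordinary bimolecular substitution.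

On the look of the saddle point, the forecaster judged the heteroatom arrangement on C3 to be much alike on both sides of the arrow. It concluded that the energetics should be close to thermoneutral and that the exchange should look symmetric. The transition state was therefore expected to be central, with each migrating atom about equally distant from the two carbons. For the forming bond to nitrogen it expected a stretched contact. For the breaking bond to oxygen it expected a somewhat shorter one, since partial bonds to oxygen were thought to be intrinsically shorter.

Now to the optimised structures, geometry before energy. The nitrogen's new attachment is the natural place to start. At the saddle point the optimised geometry has a C9-N7 distance of 1.70 Å at the transition state, against a C9-N7 distance of 1.45 Å at the product end of the path. The blind forecast of 2.10 Å for C9-N7 at the transition state is 0.40 Å longer than the calculated value.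

Next comes the oxygen's old attachment. It starts from a C9-O4 distance of 1.42 Å at the reactant end of the path, and the saddle point shows a C9-O4 distance of 2.07 Å at the transition state. For this bond, the forecast of 1.95 Å for C9-O4 is 0.12 Å shorter than the calculated value and counts as a hit. The guess that C9-O4 would be shorter than C9-N7, however, does not hold.

The two bonds at C3 complete the ring. The calculation finds a C3-N7 distance of 1.83 Å and a C3-O4 distance of 2.43 Å. Against the guess of about equal distances, O4 lies farther from C3 than from C9, so the exchange is less symmetric than forecast.

Distances tell only part of how far each bond has come, and bond orders tell the rest. A word on definitions: charges are IAO charges and bond orders are Wiberg bond orders in the IAO basis, at B3LYP-D3(BJ)/def2-SVP. On that measure, C9-O4 has covered 75% of the way to its product bond order at the transition state, and C9-N7 has covered 60% of the way to its product bond order. At the other carbon, C3-N7 has covered 50% of the way to its product bond order, and C3-O4 has covered 7% of the way to its product bond order. As for the sequence, along the path C3-O4 lags behind C9-N7. The spread among the four is expressed by a synchronicity of 0.72 at the transition state. On average the four forming and breaking bonds stand at 48% of their change in bond order at the transition state. Concerning where the saddle point stands along the way, the blind forecast that the transition state would be central holds: the transition state is central.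

Oxygen's charge can be followed across the same stretch. The analysis assigns a charge of -0.30 e on O4 at the reactant end of the path and a charge of -0.61 e on O4 at the transition state.

Only now do we need energies, and their convention comes with them: the level is ωB97M-V/def2-TZVP//B3LYP-D3(BJ)/def2-SVP in the gas phase and the energies are given in electronic energy, unless something else is named; a barrier is counted from the minimum at the reactant end of the path. Between the two ends the calculation gives a -5.3 kcal/mol reaction energy in electronic energy between the minima at the two ends of the path at ωB97M-V/def2-TZVP//B3LYP-D3(BJ)/def2-SVP in the gas phase. At this level the shift is more downhill than the nearly thermoneutral one that the forecaster expected. The climb to the four-membered saddle point comes out as a barrier of 75.8 kcal/mol in electronic energy above the minimum at the reactant end of the path at ωB97M-V/def2-TZVP//B3LYP-D3(BJ)/def2-SVP in the gas phase. On the height of that climb, the blind forecast of 48.0 kcal/mol for the barrier in electronic energy above the minimum at the reactant end of the path at ωB97M-V/def2-TZVP//B3LYP-D3(BJ)/def2-SVP in the gas phase lies 27.8 kcal/mol under the calculated value.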